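`C[CH:4]=[N+:9]=[N-:1].COC[CH:5]=[CH2:8]`

On the left, a methyl group sits on C4, the diazo carbon of diazoethane, and a methoxymethyl group sits on C5, the inner alkene carbon of allyl methyl ether, while C8 is the methylene end: `C[CH:4]=[N+:9]=[N-:1].COC[CH:5]=[CH2:8]>>COC[C@H:5]1[N:1]=[N:9][C@H:4](C)[CH2:8]1`. The step drawn here, read from left to right, is a 1,3-dipolar cycloaddition of a diazo compound to an alkene. In diazoethane, C4 carries one hydrogen and is double-bonded to N9; N9 bears the formal positive charge and the end nitrogen N1 the formal negative charge. In the ether, C5 carries one hydrogen and is double-bonded to C8. On the product side stands one molecule, a neutral ring of five atoms: C4, N9, N1, C5 and C8. C4-C8 forms between the diazo carbon and the methylene end, and N1-C5 forms between the end nitrogen and the inner alkene carbon. C4-N9 drops to a single bond, and C8-C5 drops to a single bond. N1 and N9 are joined by a double bond in the ring. C4 and C5 are drawn as stereocentres in the product. Electronic energies in the gas phase are used throughout; the two levels differ in how the energy is computed, not in the structures: the geometries are those of B3LYP-D3(BJ)/def2-SVP; by reaction energy is meant the difference between the separate, relaxed molecules of the two sides. From B3LYP-D3(BJ)/def2-SVP to ωB97M-V/def2-TZVP this step's reaction energy goes from -38.8 kcal/mol to -44.4 kcal/mol; that is a shift of -5.6 kcal/mol. In this class, with 719 steps counted, the median shift is -5.9 kcal/mol, with eight of ten between -7.4 kcal/mol and -4.4 kcal/mol; this step is among those counted and lies inside that span. Given a further step of the class, take 5.9 kcal/mol off its reaction energy at B3LYP-D3(BJ)/def2-SVP to estimate the one at ωB97M-V/def2-TZVP, give or take 1.5 kcal/mol (how far that span reaches from its median); the margin is on the shift between the two levels alone, not on how accurate either level is. Worked on this step, -38.8 kcal/mol less 5.9 kcal/mol makes -44.7 kcal/mol, where ωB97M-V/def2-TZVP gives -44.4 kcal/mol; the difference, 0.3 kcal/mol, is inside the margin.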